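`[Cu:4]<-1(<-[P:3](C(C)(C)C)(C(C)(C)C)C(C)(C)C)([B:1]2OCCO2)<-[CH:2](=[CH2:5]1)Cn1c2cc(cc(Br)c2nc1)S(=O)(=O)c1cc(/C(=N\[H])N)sc1SC`

We start at the metal, with what sits on Cu4: `[Cu:4]<-1(<-[P:3](C(C)(C)C)(C(C)(C)C)C(C)(C)C)([B:1]2OCCO2)<-[CH:2](=[CH2:5]1)Cn1c2cc(cc(Br)c2nc1)S(=O)(=O)c1cc(/C(=N\[H])N)sc1SC>>[Cu:4]([C@H:2]([CH2:5][B:1]1OCCO1)Cn1c2c(c(cc(S(=O)(=O)c3c(SC)sc(/C(N)=N\[H])c3)c2)Br)nc1)<-[P:3](C(C)(C)C)(C(C)(C)C)C(C)(C)C`

The ligands on Cu4 at the start include tri-tert-butylphosphine and a boryl group. Beside them we have the alkene C2-C5 held side-on; C2 carries a methylene group on a benzimidazole nitrogen, and that ring holds a bromine and a sulfone running out to a thiophene with an amidine. What happens here is the shift of a boryl group from copper to the end carbon of a bound alkene. By the drawing, C5-B1 forms, and Cu4-B1 and Cu4-C5 break. Energies and coordinates rest on the neural network potential OrbMol v2; OrbMol v2 aims to copy ωB97M-V/def2-TZVPD, and a small network taught at that level on similar steps corrected both geometries and energies. The complex was taken as a singlet at all three points.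

The forecaster saw the drawing, the kind of step, the method and a note on the starting form, and no number. The forecaster reasoned that the boryl group on copper was a strong, high-lying donor whose boron kept an empty orbital only partly filled by the ring oxygens, and it judged that the alkene could attack B1 through C5 with little charge separation. It expected a compact saddle built from Cu4, B1, C5 and C2, arriving early to moderately early. It placed boron on the unhindered terminal carbon and kept copper on C2, reasoning that the electron-withdrawing heteroaryl methyl group there polarised the alkene helpfully. It judged that the very bulky, strongly donating phosphine pushed the boryl towards the alkene and trimmed the barrier, while penalising the secondary alkyl on copper and cutting the driving force. It expected the remote sulfone, thiophene and amidine to matter little, apart from minor gas-phase contacts. It reasoned that trading a weak copper-boron bond and a pi bond for strong carbon-boron and copper-carbon sigma bonds made the step clearly downhill. It expected Cu4-B1 to stretch only mildly at the saddle, with boron still bridged as C5 approached.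

Now we turn to the calculation. The scale is gas-phase electronic energy, from the first minimum. We write down a climb of 8.9 kcal/mol to the saddle point. One initial conformer underlies the barrier. On the barrier the forecaster gave 11.0 kcal/mol, which is 2.1 kcal/mol too high. Counted from the start, the final form is 26.3 kcal/mol lower, and we also write 35.2 kcal/mol for the reverse step. On the end minus the start the forecaster gave -22.0 kcal/mol, which is 4.3 kcal/mol too high.

Next we follow the atoms at the metal. In the reactant form Cu4-B1 is 2.03 Å, at the transition state 2.06 Å. On Cu4-B1 in the transition structure the forecaster gave 2.14 Å, which is 0.08 Å too long. Cu4-C5 is 2.01 Å in the reactant form, 1.99 Å in the transition structure and 3.00 Å in the product form. Cu4-C2 is 2.10 Å in the reactant form, 2.00 Å in the transition state and 1.96 Å in the product form. At the transition state Cu4-P3 comes to 2.19 Å; it is 2.28 Å in the reactant form and 2.23 Å in the product form. C2-C5 moves from 1.39 Å through 1.48 Å at the saddle point to 1.55 Å. C5-B1 is 1.56 Å in the product form. The saddle-point length of C5-B1 is left out, as the method fixes it less well. The drawing fixed the direction of addition, the calculation did not find it, and the direction that puts Cu4 on C5 is not covered here. No other reactive group of the molecule was tested.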